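`CN(C)C(=O)c1ccc[n:4]c1.C=C[CH2:2][Cl:3]`

The ring nitrogen N4 of `CN(C)C(=O)c1ccc[n:4]c1` bears no substituent, and its two ring neighbours are unsubstituted carbons. The dimethylamide group stands on the ring carbon one position beyond one of these neighbours, and the amide nitrogen carries two methyl groups. In `C=C[CH2:2][Cl:3]` the methylene carbon C2 carries Cl3 and a vinyl group. Written as one step, the reaction is `CN(C)C(=O)c1ccc[n:4]c1.C=C[CH2:2][Cl:3]>>C=C[CH2:2][n+:4]1cccc(C(=O)N(C)C)c1.[Cl-:3]`. The bond N4-C2 forms, the bond C2-Cl3 breaks, and the ring nitrogen ends up with a formal positive charge beside a chloride anion.

The step drawn here, read from left to right, is a Menshutkin-type alkylation of an azine at nitrogen by an alkyl halide.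

The forecaster pictured N4 attacking C2 from behind Cl3, with one saddle point and a single concerted stage. The forecaster reasoned that the vinyl group on C2 would lower the barrier, and that the dimethylamide group would raise it by weakening N4 as a nucleophile. Chloride was thought to be a moderate leaving group. The forecaster inferred a value for the barrier from that balance. C2-Cl3 was expected to change before N4-C2, since N4 would have to approach a neutral carbon. The forecaster reasoned that the product region would lie near or slightly above the reactants, and that the transition state should therefore be late.

Now the path, taken from the reactant end. Energies are given in electronic energy at B3LYP-D3(BJ)/ma-def2-SVP (with p functions on hydrogen) in a conductor-like polarizable continuum model of acetonitrile, unless something else is named, and a barrier is counted from the complex of the two partners; the geometries were optimised in that medium too. By bond order is meant the Wiberg bond order in the IAO basis.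

The two bonds to follow are N4-C2 and C2-Cl3. At 4% of the stretch of the path in which the bonds change the electronic energy at B3LYP-D3(BJ)/ma-def2-SVP (with p functions on hydrogen) in a conductor-like polarizable continuum model of acetonitrile is 6.5 kcal/mol above the complex of the two partners, with N4-C2 at 2.66 Å (bond order 0.04), C2-Cl3 at 1.95 Å (0.83).

Where does the transition state lie? The transition state lies at 41% of the stretch of the path in which the bonds change. The blind forecast that the transition state would be late does not hold: judged by how far the bond changes have come at the transition state, 41% on average (under 40% early, over 60% late), the transition state is central; the per cent of the stretch says where it lies on the way, which is another measure.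

How high is the barrier? The calculation gives a 21.4 kcal/mol barrier in electronic energy above the complex of the two partners at ωB97M-V/def2-TZVP//B3LYP-D3(BJ)/ma-def2-SVP (with p functions on hydrogen) in a conductor-like polarizable continuum model of acetonitrile. The path itself has a 13.1 kcal/mol barrier in electronic energy above the complex of the two partners at B3LYP-D3(BJ)/ma-def2-SVP (with p functions on hydrogen) in a conductor-like polarizable continuum model of acetonitrile. The blind forecast of 22.0 kcal/mol for the barrier in electronic energy above the complex of the two partners at B3LYP-D3(BJ)/ma-def2-SVP (with p functions on hydrogen) in a conductor-like polarizable continuum model of acetonitrile lies 8.9 kcal/mol over the calculated value.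

Do N4-C2 and C2-Cl3 change together or one after the other? The blind forecast that C2-Cl3 would change before N4-C2 along the path holds: along the path N4-C2 lags behind C2-Cl3. At the transition state, N4-C2 is less advanced than C2-Cl3. C2-Cl3 is half changed at 37% of the stretch of the path in which the bonds change, and N4-C2 is half changed at 62% of that stretch.

On the overall shape, the blind forecast that the path would run in one stage holds: along the path the bonds change in one stage.

Look once more at N4-C2 and C2-Cl3. At 73% of the stretch of the path in which the bonds change the electronic energy at B3LYP-D3(BJ)/ma-def2-SVP (with p functions on hydrogen) in a conductor-like polarizable continuum model of acetonitrile is 6.2 kcal/mol above the complex of the two partners, with N4-C2 at 1.94 Å (bond order 0.58), C2-Cl3 at 2.75 Å (0.11). The point at 73% of that stretch is not the path's end: its energy stands 25.7 kcal/mol above the minimum at the product end of the path. The calculation finds a reaction energy in electronic energy between the minima at the two ends of the path at B3LYP-D3(BJ)/ma-def2-SVP (with p functions on hydrogen) in a conductor-like polarizable continuum model of acetonitrile that comes to -19.5 kcal/mol. At this level and between these minima, the products lie lower than in the blind forecast, which put them near or slightly above the reactants. B3LYP-D3(BJ)/ma-def2-SVP puts this step's reaction energy too low: on the same geometries ωB97M-V/def2-TZVP gives -12.2 kcal/mol.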